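Start with what the drawing settles. In `COC(=O)[N-:5][N+:8](C)=[CH2:2]` an ester group sits on N5, a methyl group sits on N8, and the end carbon C2 is a bare methylene. In `C[C:1]#[C:7]C(F)F` a methyl group sits on C1 and a difluoromethyl group sits on C7. The reaction as drawn is `COC(=O)[N-:5][N+:8](C)=[CH2:2].C[C:1]#[C:7]C(F)F>>COC(=O)[N:5]1[N:8](C)[CH2:2][C:1](C)=[C:7]1C(F)F`, and C2-C1 and N5-C7 are the two bonds that form. The product `COC(=O)N1C(C(F)F)=C(C)CN1C` holds a five-membered ring. The second member changes one thing: `C[C:1]#[C:7]c1ncco1` has an oxazol-2-yl group on C7. The partner with N5 stays the same. The varied group stands directly on an atom that gains a bond.

What can be said before any energy is known? From these structures one would expect the group on C7 to be the main lever on the barrier. The forecaster thought the difluoromethyl group would withdraw through its carbon-fluorine bonds and offer no conjugation to spread charge. The oxazol-2-yl ring should lower the alkyne's empty orbital by conjugation and delocalize charge developing at C7. Conjugation should also stabilize the alkyne ground state, but the forecaster judged that the gain at the transition state would outweigh this. The forecaster concluded that the oxazol-2-yl member would have the lower barrier by a gap it put a size on.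

Now the energies: unless something else is named, an energy here is an electronic energy at ωB97M-V/def2-TZVP on geometries from B3LYP-D3(BJ)/def2-SVP in the gas phase and a barrier is counted from the complex of the two partners. The blind forecast that the oxazol-2-yl member would have the lower barrier does not hold: the barrier in electronic energy above the complex of the two partners at ωB97M-V/def2-TZVP//B3LYP-D3(BJ)/def2-SVP in the gas phase for the difluoromethyl member, 13.3 kcal/mol, is lower than that for the oxazol-2-yl member, 14.5 kcal/mol. As for the size of the gap, the blind forecast of 2.0 kcal/mol for the gap by which the oxazol-2-yl member would lie below the other, both barriers taken in electronic energy above the complex of the two partners at ωB97M-V/def2-TZVP//B3LYP-D3(BJ)/def2-SVP in the gas phase, came out 3.2 kcal/mol too large. Read from one member to the other, the barrier in electronic energy above the complex of the two partners at ωB97M-V/def2-TZVP//B3LYP-D3(BJ)/def2-SVP in the gas phase of the oxazol-2-yl member lies 1.2 kcal/mol above that of the difluoromethyl member.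

A gap in barriers does not tell where the atoms stand. What has to be known next is the geometry of each transition state. The changed group stands on C7. The bond to ask about is N5-C7, which must reach that carbon. How long is it in each member? N5-C7 at the transition state of the difluoromethyl member, 2.30 Å, is shorter than that bond at the transition state of the oxazol-2-yl member, 2.43 Å. Then C2-C1, at the other alkyne carbon: how long is that? C2-C1 at the transition state of the oxazol-2-yl member, 2.17 Å, is shorter than that bond at the transition state of the difluoromethyl member, 2.23 Å.

Two lengths leave a question open: how much of each bond's change has happened? Bond orders are Wiberg bond orders in the IAO basis, at B3LYP-D3(BJ)/def2-SVP. The two members are about the same in the share of its change in bond order that C2-C1 has made and the share of its change in bond order that N5-C7 has made, all at the transition state. And along the path, where do these saddle points stand? The transition state is early in both members. Where does the path end? The reaction energy in electronic energy between the minima at the two ends of the path at ωB97M-V/def2-TZVP//B3LYP-D3(BJ)/def2-SVP in the gas phase for the difluoromethyl member, -57.2 kcal/mol, is lower than that for the oxazol-2-yl member, -56.1 kcal/mol.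

How far does the result hang on the method? The geometries' own method has to be asked as well. The difluoromethyl member comes to a barrier of 10.6 kcal/mol in electronic energy above the complex of the two partners at B3LYP-D3(BJ)/def2-SVP in the gas phase for the difluoromethyl member. The oxazol-2-yl member shows a barrier of 11.9 kcal/mol in electronic energy above the complex of the two partners at B3LYP-D3(BJ)/def2-SVP in the gas phase for the oxazol-2-yl member.

Does the N5-C7 distance at the transition state go along with the barrier here?
In this pair the lower barrier in electronic energy above the complex of the two partners at ωB97M-V/def2-TZVP//B3LYP-D3(BJ)/def2-SVP in the gas phase goes with the shorter N5-C7 distance at the transition state.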